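`Brc1ccc([S@+:9]([CH2-:5])[CH2:6][CH3:1])cc1`

Three groups sit on the sulfonium centre S9 of the reactant: a para-bromophenyl ring, a methylene carbon C5 bearing two hydrogens and the formal negative charge, and an ethyl group attached through C6. The terminal methyl carbon of that ethyl group is C1, and H1 is one of its three hydrogens. S9 bears the formal positive charge and is drawn as a stereocentre. The reaction as drawn is `Brc1ccc([S@+:9]([CH2-:5])[CH2:6][CH3:1])cc1>>Brc1ccc([S:9][CH3:5])cc1.[CH2:6]=[CH2:1]`. The step drawn here, read from left to right, is an alpha',beta elimination of a free sulfonium ylide over five centres, the ylide carbon taking the beta hydrogen, giving an alkene and a sulfide. C6 stands between S9 and C1, and C5 is joined to C6 through S9. The five centres are C5, S9, C6, C1 and H1. H1-C1 breaks, H1-C5 forms, and C6-S9 breaks. The new H1-C5 bond turns C5 into a methyl carbon on sulfur in the neutral sulfide `[CH3:5][S:9]c1ccc(Br)cc1`, where S9 bears two carbon groups and no formal charge. C1-C6 rises to a double bond in ethylene, `C=C`. Electronic energies in the gas phase, barriers from the reactant at its lowest located minimum; both levels on geometries from B3LYP-D3(BJ)/def2-SVP. This step's barrier reads 11.9 kcal/mol at B3LYP/def2-SVP and 12.0 kcal/mol at B3LYP-D3(BJ)/def2-SVP, a move by +0.1 kcal/mol. In its class the 62 steps computed alike have a median move of +0.2 kcal/mol; eight of ten moves range from -0.9 kcal/mol to +0.8 kcal/mol: this step lies inside that span. The class's median move is small, +0.2 kcal/mol, so it is the allowance that counts; take the barrier at B3LYP/def2-SVP of a next step computed alike and add the median of its class; the barrier at B3LYP-D3(BJ)/def2-SVP should lie within 1.1 kcal/mol of that: in eight of ten cases or more a counted step stayed within the allowance. By themselves this step's two barriers differ by 0.1 kcal/mol; the sum comes to 12.1 kcal/mol with the median, 0.1 kcal/mol away: within the allowance. This step does not belong to the 62 steps counted. With the geometries unchanged, a better level, ωB97M-V/def2-TZVP, gives this step a barrier of 20.5 kcal/mol.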